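`CO/[CH:4]=[CH:8]/[O:6][CH2:3]/[CH:7]=[CH:1]/C`

Look with me at the ring of atoms in which the bonds change: C4, C8, O6, C3, C7 and C1. In the reactant `CO/[CH:4]=[CH:8]/[O:6][CH2:3]/[CH:7]=[CH:1]/C` five of the six links in that loop are already there as drawn, and the two ends, C4 and C1, are still apart. What has to happen to reach `CO[C@H:4]([C@@H:1](C)[CH:7]=[CH2:3])[CH:8]=[O:6]`? C4-C1 forms. O6-C3 breaks. C8-O6 rises to a double bond, and you get the aldehyde group. C3-C7 rises to a double bond as well, which gives the vinyl end. C4-C8 drops to a single bond, and C7-C1 drops to a single bond. One bond forms, one breaks, four change their order, and everything takes place in the same step.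

What does the saddle point look like? There the reacting atoms form a ring of six atoms, and its shape is a chair. The saddle point and the minima on both sides of it were optimised at B3LYP-D3(BJ)/def2-SVP in the gas phase; every other level that you meet below is a single point on those structures.

Now you can put the open questions. How high is the barrier at the level of the geometries? What does each of the other three levels make of the same step? And how far does each of them stand from the starting number?

A word on conventions before any energy: unless something else is named, an energy here is an electronic energy at B3LYP-D3(BJ)/def2-SVP in the gas phase, and a barrier is counted from the reactant at its lowest located minimum.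

Take the barriers in the order of the levels' names. For this chair, with the saddle point and the minima on both sides kept as optimised at B3LYP-D3(BJ)/def2-SVP, the barrier in electronic energy above the reactant at its lowest located minimum in the gas phase comes to 22.3 kcal/mol at B3LYP-D3(BJ)/def2-SVP, 25.0 kcal/mol at B3LYP/6-31G(d), 29.5 kcal/mol at M06-2X/6-31G(d) and 28.7 kcal/mol at ωB97X-D/def2-TZVP.

Then the reaction energies, in the same order. At the geometry's own level the step has a reaction energy of -14.7 kcal/mol in electronic energy between the separate, relaxed molecules of the two sides at B3LYP-D3(BJ)/def2-SVP in the gas phase. Next comes a reaction energy of -13.5 kcal/mol in electronic energy between the separate, relaxed molecules of the two sides at B3LYP/6-31G(d)//B3LYP-D3(BJ)/def2-SVP in the gas phase. After that you find a reaction energy of -15.4 kcal/mol in electronic energy between the separate, relaxed molecules of the two sides at M06-2X/6-31G(d)//B3LYP-D3(BJ)/def2-SVP in the gas phase. The fourth entry is a reaction energy of -16.9 kcal/mol in electronic energy between the separate, relaxed molecules of the two sides at ωB97X-D/def2-TZVP//B3LYP-D3(BJ)/def2-SVP in the gas phase.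

Which way does each shift of the barrier go, and by how much? For the second level of our list, going from B3LYP-D3(BJ)/def2-SVP to B3LYP/6-31G(d)//B3LYP-D3(BJ)/def2-SVP, in electronic energy in the gas phase, raises the barrier, counted from the reactant at its lowest located minimum, by 2.7 kcal/mol. For the third, going from B3LYP-D3(BJ)/def2-SVP to M06-2X/6-31G(d)//B3LYP-D3(BJ)/def2-SVP, in electronic energy in the gas phase, raises the barrier, counted from the reactant at its lowest located minimum, by 7.2 kcal/mol. For the fourth, going from B3LYP-D3(BJ)/def2-SVP to ωB97X-D/def2-TZVP//B3LYP-D3(BJ)/def2-SVP, in electronic energy in the gas phase, raises the barrier, counted from the reactant at its lowest located minimum, by 6.4 kcal/mol.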